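Notes to self on the bromodiene and aldehyde fork. All four paths start from the same pair, the diene `Br[C:6]([CH:7]=[CH2:1])=[CH2:3]` and the aldehyde `Fc1cc(F)cc(C[CH:5]=[O:4])c1`. All four join them into a six-membered ring containing one oxygen. Bromine sits on C6 throughout, and C1 and C3 are the two end carbons of the diene. Whatever the path, two bonds form, each from one diene end to one atom of the aldehyde. C5-O4 drops to a single bond, C6-C7 rises to a double bond, and C3-C6 and C1-C7 each drop to a single bond.

The fork comes in the choice of partners. The meta paths, drawn as `Br[C:6]([CH:7]=[CH2:1])=[CH2:3].Fc1cc(F)cc(C[CH:5]=[O:4])c1>>Fc1cc(F)cc(C[C@@H:5]2[CH2:3][C:6](Br)=[CH:7][CH2:1][O:4]2)c1`, form C3-C5 and C1-O4. The para paths, drawn as `Br[C:6]([CH:7]=[CH2:1])=[CH2:3].Fc1cc(F)cc(C[CH:5]=[O:4])c1>>Fc1cc(F)cc(C[C@H:5]2[CH2:1][CH:7]=[C:6](Br)[CH2:3][O:4]2)c1`, form C1-C5 and C3-O4. Each orientation then goes by two names, endo and exo. The meta products `Fc1cc(F)cc(C[C@@H:5]2[CH2:3][C:6](Br)=[CH:7][CH2:1][O:4]2)c1` and `Fc1cc(F)cc(C[C@H:5]2[CH2:3][C:6](Br)=[CH:7][CH2:1][O:4]2)c1` are mirror images, and the para products `Fc1cc(F)cc(C[C@H]2CC=C(Br)CO2)c1` and `Fc1cc(F)cc(C[C@@H]2CC=C(Br)CO2)c1` likewise. The configuration drawn at C5 is arbitrary, since each path, endo or exo, gives both enantiomers.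

Open questions: how long are the two forming bonds at each saddle point, what do the aldehyde's reacting atoms carry there, and how high is each barrier from the shared zero? Does the split between endo and exo matter, and does the split between meta and para?

Conventions for later: the charges are IAO charges and the bond orders are of Wiberg's kind, in the IAO basis, at B3LYP-D3(BJ)/def2-SVP. Also, unless something else is named, an energy here is an electronic energy at ωB97M-V/def2-TZVP on geometries from B3LYP-D3(BJ)/def2-SVP in the gas phase and a barrier is counted from the separated molecules.

Start with endo meta. The reacting atoms form a ring of six atoms at the transition state, and the optimised structure has 2.03 Å for C3-C5 and 2.05 Å for C1-O4 at the transition state of the endo meta path. The aldehyde's two reacting atoms carry 0.18 e on C5 and -0.45 e on O4. This path has a barrier of 23.3 kcal/mol in electronic energy above the separated molecules at ωB97M-V/def2-TZVP//B3LYP-D3(BJ)/def2-SVP in the gas phase on the endo meta path.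

Endo para swaps the partners, and its saddle point shows 2.06 Å for C1-C5 and 2.03 Å for C3-O4 at the transition state of the endo para path. The same two aldehyde atoms carry 0.17 e on C5 and -0.44 e on O4. This path comes to a barrier of 24.1 kcal/mol in electronic energy above the separated molecules at ωB97M-V/def2-TZVP//B3LYP-D3(BJ)/def2-SVP in the gas phase on the endo para path.

Exo meta goes back to the meta partners, with 2.03 Å for C3-C5 and 2.08 Å for C1-O4 at the transition state of the exo meta path. Its aldehyde atoms carry 0.17 e on C5 and -0.45 e on O4. Here the calculation has a barrier of 23.0 kcal/mol in electronic energy above the separated molecules at ωB97M-V/def2-TZVP//B3LYP-D3(BJ)/def2-SVP in the gas phase on the exo meta path.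

Exo para remains, with 2.06 Å for C1-C5 and 2.02 Å for C3-O4 at the transition state of the exo para path. Its aldehyde atoms carry 0.16 e on C5 and -0.44 e on O4. This path has a barrier of 25.4 kcal/mol in electronic energy above the separated molecules at ωB97M-V/def2-TZVP//B3LYP-D3(BJ)/def2-SVP in the gas phase on the exo para path.

Now the meta pair side by side: the barrier in electronic energy above the separated molecules at ωB97M-V/def2-TZVP//B3LYP-D3(BJ)/def2-SVP in the gas phase of the exo meta path and that of the endo meta path lie 0.3 kcal/mol apart, which counts as about the same. On that pair, the exo meta path and the endo meta path lie too close to name a winner.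

Next the orientation question, with the exo name held fixed: going from the exo para path to the exo meta path lowers the barrier in electronic energy above the separated molecules at ωB97M-V/def2-TZVP//B3LYP-D3(BJ)/def2-SVP in the gas phase by 2.4 kcal/mol, from 25.4 kcal/mol to 23.0 kcal/mol. Within the para pair, the barrier in electronic energy above the separated molecules at ωB97M-V/def2-TZVP//B3LYP-D3(BJ)/def2-SVP in the gas phase on the endo para path, 24.1 kcal/mol, is lower than that on the exo para path, 25.4 kcal/mol. Across the whole series, the four paths show a range of 2.4 kcal/mol between the lowest and the highest value of the barrier in electronic energy above the separated molecules at ωB97M-V/def2-TZVP//B3LYP-D3(BJ)/def2-SVP in the gas phase in the series.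

Where do the saddle points sit along the way? In the calculation, the transition state is central in all four paths.

Now the closed rings. In rising order of the reaction energy in electronic energy between the separate, relaxed molecules of the two sides at ωB97M-V/def2-TZVP//B3LYP-D3(BJ)/def2-SVP in the gas phase: the endo meta path, -30.7 kcal/mol, and the exo meta path, -30.5 kcal/mol, and the endo para path, -30.4 kcal/mol, and the exo para path, -30.2 kcal/mol, about the same. Within each orientation, the small gap between the endo and exo reaction energies can only come from the conformers computed.

One more look at the meta pair: the endo path has a barrier of 17.5 kcal/mol in electronic energy above the separated molecules at B3LYP-D3(BJ)/def2-SVP in the gas phase on the endo meta path. The exo path has a barrier of 17.0 kcal/mol in electronic energy above the separated molecules at B3LYP-D3(BJ)/def2-SVP in the gas phase on the exo meta path.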